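Begin with the ring of atoms in which the bonds change, and read it off this reaction: `N[C:7]1=[N:5]C[C:6](=O)[NH:9]1>>[H]/[N:9]=[C:7](\N)[N:5]1C[C:6]1=O`. A carbon-nitrogen bond forms, a carbon-nitrogen bond breaks, a carbon-nitrogen single bond becomes a double bond and a carbon-nitrogen double bond becomes a single bond: this pattern the step shares with the other members of its class, steps that start from one molecule, all from a public data set, all recomputed at one level. In the steps of one class the same bonds change and the same ones share an atom; the members have at most 9 non-hydrogen atoms.

What do you have at the start? You have a five-membered ring made of C7, N5, a methylene carbon, C6 and N9. C7 bears an amino group outside the ring and is double-bonded to N5. N5 is joined to the methylene carbon, and that carbon is joined to C6, a carbonyl carbon. C6 is bonded to N9, which bears one hydrogen and is bonded to C7.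

Which atoms react? They are N5, C6, N9 and C7, and at the saddle point these reacting atoms form a ring of four atoms. What forms? C6-N5 forms, a new bond across the five-membered ring. What breaks? N9-C6 breaks. Meanwhile, N9-C7 rises to a double bond and C7-N5 drops to a single bond.

And what is new in the product? You now have a three-membered ring of N5, the methylene carbon and C6, with the carbonyl group on C6. N5 now bears three single bonds, to C6, the methylene carbon and C7. C7 stands outside the ring, and it bears the amino group and the double-bonded N9 with its hydrogen.

In this class one molecule passes through the saddle point; level, geometries and harmonic frequencies: B3LYP-D3(BJ)/def2-SVP, gas phase; both barriers count from the minimum at the reactant end of the path. No vibration is ever at rest; what all of them keep at absolute zero is the zero-point energy, and its change enters the barrier. A correction of -2.6 kcal/mol leads from this step's barrier of 70.0 kcal/mol in electronic energy to 67.4 kcal/mol with zero-point energy. -2.2 kcal/mol is the median correction over 76 of the class's steps, and -3.1 kcal/mol to -1.5 kcal/mol holds four in five of them; the step told here lies inside that range. An estimate for a further step of the class: its electronic barrier with 2.2 kcal/mol taken off, give or take 0.9 kcal/mol; at least four counted steps in five bear that out. Here: 67.8 kcal/mol with the median correction, 67.4 kcal/mol by the calculation: 0.4 kcal/mol apart, inside the margin.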